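We begin with what the forecaster could see: the two structures, the bonds that change, the level and the medium. It could see no length, no bond order and no energy from the calculation. Let us put the same thing on the board and keep to it: `C=[C:6]([NH:2]N)[CH2:5][O:3]O>>C=[C:6]([O:3]O)[CH2:5][NH:2]N`.

Read the left side. C6 carries the double bond to the terminal methylene, and it also carries N2 of the hydrazinyl group. Next to it sits C5, a methylene carbon, and C5 carries O3 of the hydroperoxy group. On the right side the two heteroatoms have traded places: O3 now stands on C6 and N2 stands on C5. Two bonds form, C5-N2 and C6-O3, and two break, C5-O3 and N2-C6. The nitrogen-nitrogen bond and the oxygen-oxygen bond stay as drawn, and so does the double bond.

Now we follow the forecaster. The forecaster reasoned that all four bonds would change at once, in one cyclic arrangement with both heteroatoms bridging the carbon pair. It argued that such a double migration should be demanding. The forecaster thought that two bonds would be partly broken and two partly formed at a point where neither migrating atom should have good overlap with either carbon. The carbon-carbon bond would have to stretch to make room for two bridging groups. The forecaster judged that the groups would offer little help, and it thought that the hydroperoxy oxygen would be a poor bridging partner. The forecaster expected the exchange to be close to thermoneutral. The transition state should then sit near the midpoint of the path, with nitrogen bridging C5 and C6 at roughly equal, long distances. The forecaster guessed a value for the barrier on this reasoning, and it guessed a central transition state. It also guessed a length for C5-N2 and one for N2-C6, and it expected the forming bond to be slightly the longer of the two.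

Now we turn to the calculation, and we take the geometry before any energy. At the top of the path the reacting atoms form a ring of four atoms. The optimised structure there has a single imaginary frequency of 725i cm-1, and the path has a single stage.

We start with the two bonds at nitrogen. For the new bond we write down C5-N2 at 1.45 Å at the product end of the path, and beside it C5-N2 at 1.60 Å at the transition state. The forecast of 2.05 Å for C5-N2 is 0.45 Å longer than the calculated value. For the old bond we write down N2-C6 at 1.40 Å at the reactant end of the path, and beside it N2-C6 at 1.69 Å at the transition state. The forecast of 1.95 Å for N2-C6 is 0.26 Å longer than the calculated value. The guess that the forming bond would be slightly the longer does not hold: at the transition state C5-N2 is shorter than N2-C6.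

The two bonds at oxygen come next on the board. Their end points are C5-O3 at 1.40 Å at the reactant end of the path and C6-O3 at 1.37 Å at the product end of the path. C6-O3 at the transition state, 2.31 Å, and C5-O3, 2.29 Å, are about the same.

The motion over the top deserves a look as well. Of the stretching of the four forming and breaking bonds in the imaginary mode, N2-C6 makes up 40%, and of the stretching of the four forming and breaking bonds in the imaginary mode, C6-O3 makes up 31%. For the remaining two bonds, of the stretching of the four forming and breaking bonds in the imaginary mode, C5-O3 makes up 15%, and of the stretching of the four forming and breaking bonds in the imaginary mode, C5-N2 makes up 13%.

We need a second scale for the atoms and the bonds. By bond order is meant the Wiberg bond order in the IAO basis, by charge the IAO charge, at B3LYP-D3(BJ)/def2-SVP. Oxygen comes in with O3 with a charge of -0.22 e at the reactant end of the path and O3 with a charge of -0.60 e at the transition state. Nitrogen comes in with N2 with a charge of -0.26 e at the reactant end of the path and N2 with a charge of -0.17 e at the transition state.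

Now we compare the bonds pair by pair. On this board, the bond order of C6-O3 at the transition state, 0.14, is smaller than that of C5-N2, 0.75, and the bond order of C5-O3 at the transition state, 0.12, is smaller than that of N2-C6, 0.63. Counted from one end of the path to the other, C5-N2 has made 74% of its change in bond order at the transition state, and N2-C6 has made 44% of its change in bond order. On the oxygen side, C5-O3 has made 90% of its change in bond order, and C6-O3 has made 11% of its change in bond order. At the transition state, C6-O3 is less advanced than C5-O3, and at the transition state, C6-O3 is less advanced than N2-C6. On average the four forming and breaking bonds stand at 54% of their change in bond order at the transition state. The blind forecast that the transition state would be central holds: the saddle point is central.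

One number is still missing from the board, the height of the climb. Unless something else is named, an energy here is an electronic energy at ωB97M-V/def2-TZVP on geometries from B3LYP-D3(BJ)/def2-SVP in the gas phase, and a barrier is counted from the minimum at the reactant end of the path. The calculation gives a barrier in electronic energy above the minimum at the reactant end of the path at ωB97M-V/def2-TZVP//B3LYP-D3(BJ)/def2-SVP in the gas phase that comes to 98.0 kcal/mol. The blind forecast of 49.0 kcal/mol for the barrier in electronic energy above the minimum at the reactant end of the path at ωB97M-V/def2-TZVP//B3LYP-D3(BJ)/def2-SVP in the gas phase lies 49.0 kcal/mol under the calculated value.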